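Which bonds are made and broken in `CC(C)O/C=[C:6]1\[CH2:4][C:7](=O)[O:2]1>>CC(C)OC=[C:6]=[CH2:4].O=[C:7]=[O:2]`?

As drawn, from left to right, this step is a loss of carbon dioxide from a 4-alkylidene beta-lactone to an allene.

C4-C7 and O2-C6 are the two bonds that break, and both lie in the ring of the reactant; no bond forms between atoms that were apart. The reactant is a four-membered lactone whose ring runs from O2 to C7, on to C4, on to C6 and back to O2. C7 is the carbonyl carbon: it bears an exocyclic oxygen by a double bond and is joined to the ring oxygen O2 by a single bond. C4 is a methylene group between C7 and C6. C6 bears no hydrogen: it is bonded to O2 and C4 and carries an exocyclic double bond to a carbon with one hydrogen and an isopropoxy group. In the products, C4-C6 rises to a double bond. C6 is now the central carbon of the allene, with a double bond on each side, and C4 is its methylene end. C7-O2 rises to a double bond, and C7 stands in carbon dioxide, bonded to its two oxygens alone.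

Harmonic frequencies, geometries and energies all come from B3LYP-D3(BJ)/def2-SVP, gas phase; both barriers are heights above the reactant at its lowest located minimum; throughout this class one molecule passes through the saddle point. Zero-point energy is what a molecule's vibrations keep at absolute zero; a barrier takes in its change from starting point to saddle point. In electronic energy the barrier is 47.4 kcal/mol, with zero-point energy 44.7 kcal/mol: this step's correction comes to -2.7 kcal/mol. Counted over 62 of the class's steps, the correction has a median of -3.0 kcal/mol; the middle four fifths reach from -3.3 kcal/mol to -2.7 kcal/mol; the step told here lies at the upper end of that range. Taking 3.0 kcal/mol off the electronic barrier of each of these steps gave the one with zero-point energy to within 0.3 kcal/mol in at least four cases in five: the margin to keep. Tried on this step: 47.4 kcal/mol with 3.0 kcal/mol taken off comes to 44.4 kcal/mol; the calculation gives 44.7 kcal/mol: 0.3 kcal/mol off, inside the margin.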